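`O=[C:7]=[C:9](F)F.C[Si](C)(C)C[C:5]#[C:3]C(F)(F)F`

You asked me: when the group on C5 of the alkyne is swapped, what else changes along with the barrier?

Put as sharply as I can: of the reaction energy, the length of a forming bond and the charge on a reacting carbon, which go along with the barrier in these four members?

Let us begin with what they all share, and read it off the structures. The ketene `O=C=C(F)F` meets an alkyne, and for the (trimethylsilyl)methyl member the whole reaction as drawn is `O=[C:7]=[C:9](F)F.C[Si](C)(C)C[C:5]#[C:3]C(F)(F)F>>C[Si](C)(C)C[C:5]1=[C:3](C(F)(F)F)[C:9](F)(F)[C:7]1=O`. Two bonds form, C9-C3 and C7-C5. C9-C7 drops to a single bond. C5-C3, drawn triple in the alkyne, is drawn double in the product. The product is a four-membered ring that keeps its carbonyl group, with two fluorine atoms on the neighbouring carbon.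

On C3 every member carries the trifluoromethyl group. The change sits on C5, the carbon that bonds to C7. The other three alkynes are `FC(F)(F)[C:3]#[C:5]Cc1ccccc1`, `COC(=O)O[C:5]#[C:3]C(F)(F)F` and `C[Si](C)(C)[C:5]#[C:3]C(F)(F)F`. As drawn, the members fall into three groups by the atom attached to C5. The (trimethylsilyl)methyl and benzyl members attach through a methylene carbon, with silicon or a phenyl ring on that carbon. The trimethylsilyl member puts silicon directly on C5. The methoxycarbonyloxy member puts oxygen there.

How high is the climb in each member? For all that comes now, the level is ωB97M-V/def2-TZVP//B3LYP-D3(BJ)/def2-SVP in the gas phase, the energies are given in electronic energy and a barrier is counted from the complex of the two partners, unless something else is named. The lowest barrier in electronic energy above the complex of the two partners at ωB97M-V/def2-TZVP//B3LYP-D3(BJ)/def2-SVP in the gas phase in the series is 12.9 kcal/mol, for the trimethylsilyl member. The highest barrier in electronic energy above the complex of the two partners at ωB97M-V/def2-TZVP//B3LYP-D3(BJ)/def2-SVP in the gas phase in the series is 17.0 kcal/mol, for the methoxycarbonyloxy member. The calculation finds a barrier for the (trimethylsilyl)methyl member of 14.7 kcal/mol in electronic energy above the complex of the two partners at ωB97M-V/def2-TZVP//B3LYP-D3(BJ)/def2-SVP in the gas phase. Beside it stands a barrier for the benzyl member of 15.7 kcal/mol in electronic energy above the complex of the two partners at ωB97M-V/def2-TZVP//B3LYP-D3(BJ)/def2-SVP in the gas phase. The series spans a range of 4.1 kcal/mol between the lowest and the highest value of the barrier in electronic energy above the complex of the two partners at ωB97M-V/def2-TZVP//B3LYP-D3(BJ)/def2-SVP in the gas phase in the series.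

Now we can test one quantity at a time, beginning with the reaction energies. In rising order of the reaction energy in electronic energy between the minima at the two ends of the path at ωB97M-V/def2-TZVP//B3LYP-D3(BJ)/def2-SVP in the gas phase: the methoxycarbonyloxy member, -78.7 kcal/mol; the (trimethylsilyl)methyl member, -70.9 kcal/mol; the benzyl member, -68.5 kcal/mol; the trimethylsilyl member, -63.2 kcal/mol. Does the reaction energy go along with the barrier here?

Among the four members, in every pair except that of the (trimethylsilyl)methyl and benzyl members, whose barriers lie closest together, the lower barrier in electronic energy above the complex of the two partners at ωB97M-V/def2-TZVP//B3LYP-D3(BJ)/def2-SVP in the gas phase goes with the higher reaction energy between the minima at the two ends of the path.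

Now we leave the two ends of the path and look at the transition state. The charges are IAO charges and the bond orders are of Wiberg's kind, in the IAO basis, at B3LYP-D3(BJ)/def2-SVP. The transition state is early in all four members. Take C9-C3. In rising order of the length of C9-C3 at the transition state: the (trimethylsilyl)methyl member, 2.66 Å, and the trimethylsilyl member, 2.67 Å, about the same; the benzyl member, 2.74 Å; the methoxycarbonyloxy member, 2.83 Å. Does the C9-C3 distance go along with the barrier?

Among the four members, in every pair that differs in both, the lower barrier in electronic energy above the complex of the two partners at ωB97M-V/def2-TZVP//B3LYP-D3(BJ)/def2-SVP in the gas phase goes with the shorter C9-C3 distance at the transition state; in one further pair the barrier differs though that distance does not.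

Next comes C7-C5, the other new bond. Which of the two new bonds has come further? At the transition state of the trimethylsilyl member, C7-C5 is further along than C9-C3, with C7-C5 measuring 1.88 Å at the transition state of the trimethylsilyl member. C7-C5 is further along than C9-C3 at the transition state of the methoxycarbonyloxy member, with C7-C5 measuring 2.01 Å at the transition state of the methoxycarbonyloxy member. At the transition state of the (trimethylsilyl)methyl member, C9-C3 is less advanced than C7-C5, and at the transition state of the benzyl member, C9-C3 is less advanced than C7-C5.

Now the charges on the two alkyne carbons, beginning with C3. In rising order of the charge on C3 at the transition state: the methoxycarbonyloxy member, -0.09 e; the (trimethylsilyl)methyl member, -0.06 e, and the benzyl member, -0.05 e, about the same; the trimethylsilyl member, -0.02 e. C5 carries the varied group. In rising order of the charge on C5 at the transition state: the trimethylsilyl member, -0.23 e; the benzyl member, 0.06 e, and the (trimethylsilyl)methyl member, 0.07 e, about the same; the methoxycarbonyloxy member, 0.21 e. Does the charge on C5 go along with the barrier?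

Among the four members, in every pair that differs in both, the lower barrier in electronic energy above the complex of the two partners at ωB97M-V/def2-TZVP//B3LYP-D3(BJ)/def2-SVP in the gas phase goes with the more negative charge on C5 at the transition state.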